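`C/[C:6](N)=[C:7](/N)[C:1](O)=[O:2]`

C6-O2 has to be made, and C7-C6, C1-C7 and C1-O2 have to change their order, in the reaction `C/[C:6](N)=[C:7](/N)[C:1](O)=[O:2]>>C[C:6]1(N)[O:2][C:1](O)=[C:7]1N`. This step is classed by the bonds that change in it: a carbon-oxygen bond forms, a carbon-carbon single bond becomes a double bond, a carbon-carbon double bond becomes a single bond and a carbon-oxygen double bond becomes a single bond; the other members are steps that start from one molecule, taken from a public data set and computed anew, that share this pattern. The class takes in which changing bonds share an atom and leaves out all else in a structure; in size the members go up to 9 non-hydrogen atoms. The reactant is an open-chain carboxylic acid of four carbons. C6 and C7 are joined by a double bond, and each of them bears an amino group. C6 also bears a methyl group. C7 also bears the acid carbon C1, which holds a hydroxyl group and the carbonyl oxygen O2. Along the chain, O2 stands three bonds from C6, by way of C1 and C7. The new bond C6-O2 forms between that oxygen and the other end of the carbon-carbon double bond. C7-C6 drops to a single bond. C1-C7 rises to a double bond. C1-O2 drops to a single bond. At the transition state the reacting atoms C6, C7, C1 and O2 form a ring of four atoms. The product is a four-membered ring with O2 as its one oxygen. C6 is now a saturated ring carbon carrying the methyl and amino groups, and C1, with its hydroxyl group, is now an alkene carbon of the ring. Gas phase, electronic energies, barriers from the minimum at the reactant end of the path; the geometries come from B3LYP-D3(BJ)/def2-SVP. The barrier of this step: 50.3 kcal/mol at B3LYP-D3(BJ)/def2-SVP; 46.0 kcal/mol at ωB97M-V/def2-TZVP; the move, -4.3 kcal/mol. Of its class 123 steps are computed alike: for them that move has a median of -2.1 kcal/mol, and eight of ten lie between -4.3 kcal/mol and -0.6 kcal/mol: this step lies at the lower edge of that span. A median move of -2.1 kcal/mol is less than the scatter around it: the allowance counts for more than the median; for a next step computed alike expect the barrier at ωB97M-V/def2-TZVP within 2.2 kcal/mol of its barrier at B3LYP-D3(BJ)/def2-SVP plus the class's median: of the steps counted, eight of ten or more bear that out. With nothing added this step's barrier at B3LYP-D3(BJ)/def2-SVP lies 4.3 kcal/mol from the one at ωB97M-V/def2-TZVP; the class's median brings it to 48.2 kcal/mol, which is 2.2 kcal/mol off: within the allowance. The 123 steps counted include this step.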